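Groups at the reacting atoms, as drawn in `[C@@H]12[C@H]3N1[C@@H:9]([CH2:4]2)[C@H:8]3[OH:6]>>[H][H].[C@@H]12[C@H]([CH:8]=[O:6])N1[CH:9]=[CH:4]2`: a hydroxyl group sits on C8, C4 is a methylene carbon, and C9, bonded to both, carries the ring nitrogen. The bonds that change in this step: a hydrogen-hydrogen bond forms, a carbon-carbon bond breaks, a carbon-hydrogen bond breaks, a hydrogen-oxygen bond breaks, a carbon-carbon single bond becomes a double bond and a carbon-oxygen single bond becomes a double bond; the members of its class, steps that start from one molecule, drawn from two public data sets and recomputed here, share this pattern. In the steps of one class the same bonds change and the same ones share an atom; the members have at most 8 non-hydrogen atoms.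

The reactant is a saturated tricyclic amino alcohol with six ring atoms, five carbons and one nitrogen. The nitrogen is bonded to C9 and to two unlabelled carbons, and these two carbons and the nitrogen make a three-membered ring. One of the unlabelled carbons is bonded to C4, giving a four-membered ring with C9 and the nitrogen; the other is bonded to C8, giving a second four-membered ring with C9 and the nitrogen. C4-H4 breaks, O6-H6 breaks, and H6-H4 forms, giving molecular hydrogen, `[H][H]`. C8-C9 breaks, and that opens the second four-membered ring. The other product, `[O:6]=[CH:8][C@H]1[C@H]2[CH:4]=[CH:9]N21`, is new in two places: C4-C9 rises to a double bond inside the four-membered ring that remains, with C4 and C9 each now bearing one hydrogen, and O6-C8 rises to a double bond, making C8 an aldehyde carbon on the three-membered ring. At the saddle point the reacting atoms form a ring of six atoms: H4, H6, O6, C8, C9 and C4.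

On geometries from B3LYP-D3(BJ)/def2-SVP throughout: electronic energies in the gas phase, with barriers from the minimum at the reactant end of the path. The barrier of this step: 80.0 kcal/mol at B3LYP/def2-SVP; 78.6 kcal/mol at B3LYP-D3(BJ)/def2-SVP; the move, -1.4 kcal/mol. Among the 42 steps of its class computed alike the median move is -1.5 kcal/mol; between -1.9 kcal/mol and -1.1 kcal/mol lie eight of ten: this step lies inside that span. An estimate for a next step of the class computed alike: its barrier at B3LYP/def2-SVP and the class's median on top, 0.4 kcal/mol either way, for the barrier at B3LYP-D3(BJ)/def2-SVP; eight of ten or more of the counted steps bear that out. Left as it stands, this step's 80.0 kcal/mol at B3LYP/def2-SVP lies 1.4 kcal/mol from its barrier at B3LYP-D3(BJ)/def2-SVP; once the median is added the distance is 0.1 kcal/mol (the sum: 78.5 kcal/mol): within the allowance. This step is itself among the 42 steps counted. On the same geometries the more reliable ωB97M-V/def2-TZVP gives this step a barrier of 88.5 kcal/mol.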